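`CO[c:2]1[cH:5][cH:6]o[cH:8]1.COC[CH:4]=[O:7]>>COC[C@@H:4]1[C@@H:8]2O[C@@H:6]([CH:5]=[C:2]2OC)[O:7]1`

Which new bond has come furthest at the transition state: the one from the furan ring carbon to the aldehyde carbon, or the one from the other furan ring carbon to the aldehyde oxygen?

As drawn, a methoxy-substituted furan meets methoxyacetaldehyde, and the carbonyl group adds across the two ring carbons that flank the furan oxygen. Two bonds form, C8-C4 and C6-O7, which gives an oxygen-bridged bicycle. The transition state is exo, and its reacting atoms make a ring of six atoms. In the calculation, at the reactant end of the path the two partners lie side by side in one complex.

Reactant end of the path, transition state, product end: in that order, the Wiberg orders (IAO basis, at B3LYP-D3(BJ)/def2-SVP) of the bonds that change: C8-C4 0.00, 0.63, 0.94; C6-O7 0.00, 0.32, 0.90; C2-C5 1.22, 1.47, 1.74; C8-C2 1.53, 1.13, 0.97; C5-C6 1.61, 1.30, 0.99; C4-O7 1.92, 1.34, 0.96.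

C8 is the furan carbon between the ring oxygen and the carbon that bears the methoxy group, and C4 is the aldehyde carbon; at the transition state C8-C4, which forms, has gone through 67% of its change in bond order, the most among the bonds that form or break, and C6-O7, which forms, through 35%, the least.

Atom by atom, the IAO charge, at B3LYP-D3(BJ)/def2-SVP, in e at the reactant end of the path, the transition state, the product end: C8 -0.05, 0.02, 0.06; C2 0.14, 0.22, 0.20; C5 -0.26, -0.26, -0.30; C6 0.02, 0.18, 0.27; C4 0.26, 0.13, 0.07; O7 -0.39, -0.54, -0.42.

O7 is the carbonyl oxygen of the aldehyde, an ether oxygen of the new ring in the product, and of the three places it is at the transition state that O7 is most negative: by 0.15 e against the reactant end of the path, by 0.12 e against the product end. With C4 as its neighbour in the carbonyl group, among the labelled atoms O7 and C4 have become more negative on the way to the transition state, by 0.15 e and 0.13 e, more than any other. C6 is the unsubstituted furan carbon next to the ring oxygen, the one that O7 joins, and on the way to the transition state C6 has become more positive by 0.16 e: the largest such shift among the labelled atoms.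

The Wiberg orders of an atom's own changing bonds, summed at the reactant end of the path, then at the transition state, then at the product end: O7 (C6-O7 and C4-O7): 1.92, 1.66, 1.86, with its lowest value at the transition state; C4 (C8-C4 and C4-O7): 1.92, 1.97, 1.90, with less than 0.10 between the three; C6 (C6-O7 and C5-C6): 1.61, 1.62, 1.89, with a value at the transition state that is neither its lowest nor its highest by as much as 0.10.

Lowest at the transition state, by 0.10 or more against both ends, in 95, neither lowest nor highest by that much in 5, highest in 0: that is how the sum of the orders of an atom's changing bonds stands in every 100 labelled atoms, in the steps computed for this set as this one was, that have two or more such bonds and are more negative at the transition state than at either end of the path; O7 is among the 95 with the lowest sum at the transition state.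

For the furan and the aldehyde to reach this exo transition state, the calculation gives a barrier in electronic energy above the separated molecules at ωB97M-V/def2-TZVP//B3LYP-D3(BJ)/def2-SVP in the gas phase that comes to 17.3 kcal/mol.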